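The opening thought on seeing the two structures is that nothing leaves and nothing is added in `C[O:8][CH2:4][C@H:1](C)O>>C[O:8][C:1](C)(O)[CH3:4]`. One molecule goes in and one comes out. C1 carries a hydroxyl group, a methyl group and H1, and C4 is a methylene end that holds the methoxy oxygen O8. On the product side C1 holds both oxygens and two methyl groups, and C4 has become one of those methyl groups. Two bonds break, C1-H1 and C4-O8, and two form, C4-H1 and C1-O8. The oxygen crosses from C4 to C1, and H1 crosses from C1 to C4.

What kind of passage should this be? The forecaster pictured a four-centre arrangement with both migrating groups bridging the two carbons. The forecaster reasoned that two strong single bonds would be partly broken at once. It argued that the bridging hydrogen would be forced into a three-centre situation. It also expected the bridging oxygen to hold both carbons with one lone pair. The forecaster concluded that this exchange would be intrinsically difficult.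

Could the groups on C1 ease the passage? The forecaster thought the hydroxyl group would give some help. It expected positive character to develop on C1 and the hydroxyl lone pair to stabilise it. The forecaster judged that this help would be limited and that the barrier would stay that of a hard step.

Where should the saddle point sit? The forecaster assumed that both migrating groups would stand roughly midway, and it concluded that the transition state should be central. From that picture the forecaster inferred one distance for C4-H1 and one for C4-O8. It judged the polarisable carbon-oxygen partial bond to be the longer of the two.

Now the optimised saddle point, which has a single imaginary frequency of 1300i cm-1. The bond that the hydrogen leaves begins with a C1-H1 distance of 1.11 Å at the reactant end of the path, and the saddle point has a C1-H1 distance of 1.61 Å at the transition state. The hydrogen's new bond ends with a C4-H1 distance of 1.10 Å at the product end of the path, and the saddle point has a C4-H1 distance of 1.38 Å at the transition state. The forecast of 1.35 Å for C4-H1 is 0.03 Å shorter than the calculated value and counts as a hit.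

On the oxygen's side, the bond that breaks begins with a C4-O8 distance of 1.41 Å at the reactant end of the path, and the saddle point has a C4-O8 distance of 1.99 Å at the transition state. The forecast of 1.95 Å for C4-O8 is 0.04 Å shorter than the calculated value and counts as a hit. The oxygen's new bond ends with a C1-O8 distance of 1.42 Å at the product end of the path, and in the calculation the saddle point has a C1-O8 distance of 2.38 Å at the transition state. The oxygen thus lies nearer to C4 than to C1, whereas the forecaster had assumed that it would stand roughly midway.

How high is the climb? What follows is electronic energy at ωB97M-V/def2-TZVP on geometries from B3LYP-D3(BJ)/def2-SVP in the gas phase wherever nothing else is named, with each barrier counted from the minimum at the reactant end of the path. The step as a whole comes with a reaction energy in electronic energy between the minima at the two ends of the path at ωB97M-V/def2-TZVP//B3LYP-D3(BJ)/def2-SVP in the gas phase that comes to -13.1 kcal/mol. On the geometries optimised at B3LYP-D3(BJ)/def2-SVP, the saddle point's and those of the minima on both sides, the barrier in electronic energy above the minimum at the reactant end of the path in the gas phase comes to 89.7 kcal/mol at B3LYP-D3(BJ)/def2-SVP, 95.0 kcal/mol at M06-2X/def2-TZVP and 91.7 kcal/mol at ωB97M-V/def2-TZVP. The blind forecast of 58.0 kcal/mol for the barrier in electronic energy above the minimum at the reactant end of the path at ωB97M-V/def2-TZVP//B3LYP-D3(BJ)/def2-SVP in the gas phase lies 33.7 kcal/mol under the calculated value.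

What remains is the look of the transition state. Bond orders are Wiberg bond orders in the IAO basis and charges are IAO charges, at B3LYP-D3(BJ)/def2-SVP. For the two bonds that break, the bond order of C1-H1 at the transition state, 0.29, and that of C4-O8, 0.30, are about the same. For the two bonds that form, the bond order of C1-O8 at the transition state, 0.16, is smaller than that of C4-H1, 0.48.

Turning to the motion across the saddle point, C4-H1 makes up 49% of the stretching of the four forming and breaking bonds in the imaginary mode, and C1-H1 makes up 40% of the stretching of the four forming and breaking bonds in the imaginary mode. Of the remaining pair, C4-O8 makes up 9% of the stretching of the four forming and breaking bonds in the imaginary mode, and C1-O8 makes up 1% of the stretching of the four forming and breaking bonds in the imaginary mode.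

On the scale of the whole change, C1-H1 stands at 69% of its change in bond order at the transition state, and C4-O8 stands at 71% of its change in bond order. Of the forming pair, C4-H1 stands at 50% of its change in bond order, and C1-O8 stands at 14% of its change in bond order. Along the path C1-O8 lags behind C4-H1. The path runs in one stage. On average the four forming and breaking bonds stand at 51% of their change in bond order at the transition state. The blind forecast that the transition state would be central holds: the transition state is central.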